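`COC(=O)[C@H:7](C)[C:4](=O)[N:8]=[N+:9]=[N-:1]>>COC(=O)[C@H:7](C)[N:8]=[C:4]=O.[N:9]#[N:1]`

`CCO[C@@H:7](C)[C:4](=O)[N:8]=[N+:9]=[N-:1]>>CCO[C@@H:7](C)[N:8]=[C:4]=O.[N:9]#[N:1]`

One class holds both reactions shown: taken from left to right as drawn, either one is a Curtius rearrangement.

Both reactions share one reacting unit: the carbonyl carbon C4 stands between C7 and the azide chain N8, N9, N1. On the left-hand side of the methoxycarbonyl member and of the ethoxy member stands one molecule, an acyl azide. On the right-hand side of each stand two molecules, an isocyanate and dinitrogen. The bond changes are the same in both reactions. The right-hand side has a new bond, C7-N8, which the left-hand side lacks. C7-C4 and N8-N9 are gone, so two bonds break. C4-N8 rises to a double bond, and the isocyanate chain runs from C7 through N8 and C4 to the carbonyl oxygen. N9-N1 rises to a triple bond, and these two atoms make up the dinitrogen. The one group that is changed stands on C7, an atom whose bonds change, and it stands there on both sides. In the methoxycarbonyl member, C7 carries a methoxycarbonyl group, attached through its carbonyl carbon. In the ethoxy member, C7 carries an ethoxy group, attached through its oxygen.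

Either member's reaction energy is a difference between the separate, relaxed molecules of the two sides: right-hand side less left-hand side; structures are not part of the comparison: reactants and products are the gas-phase ones in both media; only the medium changes; the reaction energies stay electronic and at B3LYP-D3(BJ)/def2-SVP; which member has the lower, that is the more negative, reaction energy is said only for differences above 1.0 kcal/mol.

In the gas phase, -45.2 kcal/mol is computed as the reaction energy of the methoxycarbonyl member, -49.6 kcal/mol as that of the ethoxy member; the two differ by 4.4 kcal/mol, with the ethoxy member the lower.

In a conductor-like polarizable continuum model of toluene the reaction energy of the methoxycarbonyl member is -45.0 kcal/mol and that of the ethoxy member -48.9 kcal/mol; the ethoxy member's reaction energy is the lower of the two, by 3.9 kcal/mol.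

Run the ethoxy member's reaction forwards and the methoxycarbonyl member's backwards, on paper: the energy of that exchange is the ethoxy member's reaction energy less the methoxycarbonyl member's.

From the gas phase to the conductor-like model of toluene, +0.2 kcal/mol is the shift of the methoxycarbonyl member's reaction energy and +0.7 kcal/mol that of the ethoxy member's; the difference was -4.4 kcal/mol and becomes -3.9 kcal/mol: a change of 0.5 kcal/mol.

For 297 pairs from 203 reactions of the class, the median shift of a reaction energy is 0.3 kcal/mol in size, the median change of a difference 0.2 kcal/mol; eight in ten differences change by 0.5 kcal/mol or less; for the 148 pairs that can be ranked in the gas phase, the ranking in the conductor-like model of toluene is the same in 139, reversed in none and too close to call in 9; this pair is part of that count.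

In the case of one more pair from this class, the difference in the gas phase serves as the estimate in the conductor-like model of toluene, to within 0.5 kcal/mol eight times out of ten; of the 148 ranked pairs the ranking survives in 139; the 0.2 kcal/mol of a difference compares with 0.3 kcal/mol for a reaction energy on its own: larger, though not double; what is measured is the change of medium, not the error of the continuum model.

Held against that rule, this pair's difference changes by 0.5 kcal/mol, within the rule's 0.5 kcal/mol; the ranking is the same both times: the ethoxy member lies lower in the gas phase and in the conductor-like model of toluene.

How often such an estimate holds was counted on some computed cases of the class; for further cases it may hold less often.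

With the geometries unchanged, a better level, ωB97M-V/def2-TZVP, gives gas-phase reaction energies of -54.7 kcal/mol for the methoxycarbonyl member and -58.9 kcal/mol for the ethoxy member.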